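Which bonds have to be made and broken in `C/C(Br)=[C:4]1\[CH2:9][C:3](=O)[O:6]1>>CC(Br)=[C:4]=[O:6].O=[C:3]=[CH2:9]`? Two bonds break, C9-C4 and C3-O6, and no bond forms between atoms that were apart in the reactant. As drawn, from left to right, this step is a [2+2] cycloreversion of a 4-alkylidene beta-lactone to two ketenes.

Now read the reactant with me. You have a four-membered ring of three carbons and one oxygen: C3, C9, C4 and O6. C3 is the carbonyl carbon of the lactone. It carries a doubly bonded oxygen outside the ring, and it is joined to the ring oxygen O6 and to C9. C9 is a methylene carbon with two hydrogens, joined to C3 and to C4. C4 is joined to O6 and to C9, and it has a double bond to a carbon outside the ring. What does that outside carbon bear? A methyl group and a bromine atom.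

What becomes of the four ring atoms? Cutting C9-C4 and C3-O6 divides them into two pairs: C3 with C9, and C4 with O6. Does a hydrogen or a group change its place? No: both hydrogens stay on C9, and the methyl group and the bromine atom stay on their carbon. C9-C3 rises to a double bond, and C3, with its carbonyl oxygen, is now the middle carbon of the unsubstituted ketene, with C9 as its methylene end. O6-C4 rises to a double bond, and C4 is now the middle carbon of the second ketene, still doubly bonded to the carbon that bears methyl and bromine.

On geometries from B3LYP-D3(BJ)/def2-SVP throughout: electronic energies in the gas phase, with barriers from the reactant at its lowest located minimum. This step's barrier is 49.2 kcal/mol at B3LYP-D3(BJ)/def2-SVP and 51.4 kcal/mol at ωB97M-V/def2-TZVP: it moves by +2.2 kcal/mol. In its class, 54 steps computed alike, the same change comes to +2.0 kcal/mol in the median and to between +0.8 kcal/mol and +3.5 kcal/mol in eight of ten: this step lies inside that span. For a next step of this class computed alike: add the class's median to the barrier at B3LYP-D3(BJ)/def2-SVP and allow for 1.5 kcal/mol: in eight of ten or more of these steps the sum lay that near the barrier at ωB97M-V/def2-TZVP. On this step itself 49.2 kcal/mol with the median added gives 51.2 kcal/mol, 0.2 kcal/mol from the 51.4 kcal/mol at ωB97M-V/def2-TZVP: within that allowance; taken as it is, the barrier at B3LYP-D3(BJ)/def2-SVP misses that at ωB97M-V/def2-TZVP by 2.2 kcal/mol; this step is itself among the 54 steps counted.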